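In `COC(=O)[c:5]1[n:3][cH:9][cH:6][n:4][n:8]1.CC(=O)[C:7](C)=[CH2:1]>>COC(=O)[C@:5]12[N:3]=[CH:9][C@H:6]([N:4]=[N:8]1)[CH2:1][C@:7]2(C)C(C)=O`, a methyl ester group sits on C5 of the six-membered ring, and an acetyl group and a methyl group sit on C7 of the alkene. The step drawn here, read from left to right, is a Diels-Alder reaction of an azine with an alkene. The left side holds two molecules. The azine `COC(=O)[c:5]1[n:3][cH:9][cH:6][n:4][n:8]1` is a ring of three nitrogen and three carbon atoms, running C5, N3, C9, C6, N4, N8 and back to C5. C5 stands between N3 and N8, while C6 stands between C9 and N4 and bears one hydrogen. The alkene `[CH2:1]=[C:7](C)C(C)=O` is a ketone whose carbon-carbon double bond joins C7 to C1, a methylene end. The right side holds one molecule, `COC(=O)[C@@:5]12[N:3]=[CH:9][C@@H:6]([CH2:1][C@:7]1(C)C(C)=O)[N:4]=[N:8]2`. Two bonds are new in it, C5-C7 and C6-C1, and the drawing marks neither a carbon nor a nitrogen as losing a partner. C5 and C6 lie opposite each other in the azine ring and are bridgeheads in the product, linked by three bridges of two atoms each: N3 and C9, N8 and N4, C7 and C1. C7-C1 drops to a single bond. N8-N4 rises to a double bond, and N3-C9 rises to a double bond. C5-N3, C5-N8, N4-C6 and C9-C6 each drop to a single bond. In the product, C5 carries the ester group, N3, N8 and C7, and C7 carries the acetyl group, the methyl group, C1 and C5. The drawing gives a defined configuration at C5, C6 and C7. The geometries come from B3LYP-D3(BJ)/def2-SVP and stay the same at both levels; by reaction energy is meant the difference between the separate, relaxed molecules of the two sides; the energies are electronic, in the gas phase. From M06-2X/def2-TZVP to ωB97M-V/def2-TZVP this step's reaction energy goes from -12.1 kcal/mol to -15.7 kcal/mol: a shift of -3.6 kcal/mol. For this class (586 counted steps), shifts run from -3.7 kcal/mol to -2.6 kcal/mol in eight cases of ten, with a median of -3.1 kcal/mol; among those counted, this step lies inside that span. For a further step in this class, the estimate of the reaction energy at ωB97M-V/def2-TZVP is the value at M06-2X/def2-TZVP less 3.1 kcal/mol, with a margin of 0.6 kcal/mol, that span's farthest reach from its median; the margin tells how well the one level can stand in for the other in this class, not how accurate either is. For this step the rule yields -12.1 kcal/mol less 3.1 kcal/mol, that is -15.2 kcal/mol; the calculation at ωB97M-V/def2-TZVP has -15.7 kcal/mol; the two values lie 0.5 kcal/mol apart, inside the margin.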